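Given `C=[C:3](N)[C:2](=[O:5])/[C:6](O)=[C:4](\C)O>>C=[C:3](N)[C:4](C)(O)[C:6](O)=[C:2]=[O:5]`, C4-C3 forms and C2-C3 breaks. A carbon-carbon bond forms, a carbon-carbon bond breaks, a carbon-carbon single bond becomes a double bond and a carbon-carbon double bond becomes a single bond: this step and the other members of its class, steps that start from one molecule, taken from two public data sets and computed anew, share this pattern of bonds. The sorting looks at the changing bonds and at which of them share an atom, at nothing beyond in the molecule; the members hold up to 10 non-hydrogen atoms.

The reactant is a single open chain of six carbons with no ring in it. One end is a methylene group double-bonded to C3, and C3 also bears an amino group. C3 is singly bonded to C2, a ketone carbon with O5 as its carbonyl oxygen. C2 is singly bonded to C6, towards the other end of the chain. C6 bears a hydroxyl group and is double-bonded to C4, and C4 bears a second hydroxyl group and the methyl group that ends the chain. That double bond has a hydroxyl on each of its carbons, which makes it an enediol unit, and the ketone links this unit to an alkene carrying the amino group.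

Now the changes at these atoms. C3, with its amino group and its methylene end, changes its carbon partner from C2 to C4. In the same step C6-C4 drops to a single bond and C6-C2 rises to a double bond.

What is new in the product is a ketene unit: C2 now bears only two neighbours, C6 and O5, each through a double bond, and C6 is the hydroxyl-bearing end of that unit. C4 is now a saturated carbon with four single bonds, to C3, to C6, to its hydroxyl group and to its methyl group, and the chain is branched there.

In this class one molecule passes through the saddle point; its barriers here are measured from the minimum at the reactant end of the path, at B3LYP-D3(BJ)/def2-SVP, on that level's own geometries and harmonic frequencies, the gas ideal at 1 atm, 298.15 K. To the electronic barrier are added the changes in zero-point energy and thermal enthalpy and the entropy term, which is minus the temperature times the change in entropy. This step's barrier: 73.3 kcal/mol in electronic energy, 70.5 kcal/mol in free energy; the correction is -2.8 kcal/mol. Among 812 steps of this class the correction runs from -3.8 kcal/mol to -0.1 kcal/mol in four cases of five, with -2.1 kcal/mol as its median; the step told here lies inside that range. An estimate for a further step of the class: its electronic barrier with 2.1 kcal/mol taken off, give or take 2.0 kcal/mol; at least four counted steps in five bear that out. Checked on this step itself: 71.2 kcal/mol from the rule, 70.5 kcal/mol from the calculation, a distance of 0.7 kcal/mol, inside the margin.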